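`FC(F)(F)O/[CH:1]=[CH:9]/[CH:6]=[CH:2]/COC[CH:4]=[CH2:8]`

A: Start with the groups as drawn. C1 carries the trifluoromethoxy group and is doubly bonded to C9. C9 is joined to C6, and C6 is doubly bonded to C2. C2 carries a methylene carbon bound to the ether oxygen, and a second methylene carbon links that oxygen to C4, which is doubly bonded to the terminal carbon C8.

B: And the step itself?

A: It is drawn as `FC(F)(F)O/[CH:1]=[CH:9]/[CH:6]=[CH:2]/COC[CH:4]=[CH2:8]>>FC(F)(F)O[C@@H:1]1[CH2:8][C@@H:4]2COC[C@@H:2]2[CH:6]=[CH:9]1`.

A: As drawn, from left to right, this step is an intramolecular Diels-Alder reaction.

B: Which bonds change?

A: C2-C4 forms and C1-C8 forms. C6-C9 rises to a double bond. C2-C6 drops to a single bond, C9-C1 drops to a single bond, and C4-C8 drops to a single bond. The product as drawn holds a six-membered carbon ring fused to a five-membered ring that contains the ether oxygen.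

B: What would one expect from those groups?

A: The forecaster reasoned that the vinyl partner was unactivated and that the trifluoromethyl group blunted the weak donation from the oxygen on C1. It expected no strong pairing to lower the barrier. The forecaster judged that the barrier would be the size common for unactivated partners.

B: And the two new bonds?

A: The forecaster argued that the tether would hold C2 and C4 close, so C2-C4 should change before C1-C8.

B: The course of the path?

A: The forecaster expected a single pass through one saddle with no intermediate. The transition state should sit midway between the two ends.

B: Then let us walk the path.

A: For the numbers along it, unless the sentence names something else, read every energy as electronic energy at B3LYP-D3(BJ)/def2-SVP in the gas phase and every barrier as measured from the minimum at the reactant end of the path. Bond orders are Wiberg bond orders in the IAO basis. Take C2-C4 and C1-C8: once 2% of the stretch of the path in which the bonds change lies behind, the electronic energy at B3LYP-D3(BJ)/def2-SVP in the gas phase has come to 7.2 kcal/mol above the minimum at the reactant end of the path; C2-C4 measures 2.68 Å (bond order 0.05), C1-C8 measures 2.67 Å (0.06).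

B: Where does the transition state lie?

A: The transition state comes at 45% of the stretch of the path in which the bonds change. On its position, the blind forecast that the transition state would be central does not hold: judged by how far the bond changes have come at the transition state, 35% on average (under 40% early, over 60% late), the transition state is early; the per cent of the stretch says where it lies on the way, which is another measure.

B: How high is that saddle?

A: The calculation gives a barrier of 21.8 kcal/mol above the minimum at the reactant end of the path, in electronic energy at ωB97M-V/def2-TZVP//B3LYP-D3(BJ)/def2-SVP in the gas phase. Beside it stands a barrier of 16.4 kcal/mol above the minimum at the reactant end of the path, in electronic energy at B3LYP-D3(BJ)/def2-SVP in the gas phase. The blind forecast of 26.0 kcal/mol for the barrier in electronic energy above the minimum at the reactant end of the path at B3LYP-D3(BJ)/def2-SVP in the gas phase came out 9.6 kcal/mol too high.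

B: Do C2-C4 and C1-C8 change one after the other?

A: C2-C4 reaches half of its change at 55% of the stretch of the path in which the bonds change, and C1-C8 reaches half of its change at 53% of that stretch. At the saddle, C1-C8 and C2-C4 are about equally far along at the transition state. Turning to the sequence, the blind forecast that C2-C4 would change before C1-C8 along the path stays open: the calculation does not settle it. For the path as a whole, the forecast that the path would run in one stage holds: along the path the bonds change in one stage.

B: And past the saddle, where do C2-C4 and C1-C8 stand?

A: Look at the same two bonds here: once 97% of the stretch of the path in which the bonds change lies behind, the electronic energy at B3LYP-D3(BJ)/def2-SVP in the gas phase has come to 24.3 kcal/mol below the minimum at the reactant end of the path; C2-C4 measures 1.70 Å (bond order 0.91), C1-C8 measures 1.66 Å (0.94). From the point at 97% of that stretch the energy has 15.6 kcal/mol yet to fall to the minimum at the product end of the path. The step has a reaction energy that comes to -39.9 kcal/mol between the minima at the two ends of the path, in electronic energy at B3LYP-D3(BJ)/def2-SVP in the gas phase.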